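`O=c1o[cH:9][cH:5][cH:3][cH:8]1.Fc1c(F)c(F)c([CH:1]=[CH2:4])c(F)c1F>>O=C1O[C@H:9]2[CH:5]=[CH:3][C@@H:8]1[CH2:4][C@H:1]2c1c(F)c(F)c(F)c(F)c1F`

`O=c1o[cH:9][cH:5][cH:3][cH:8]1.C1CC1[CH:1]=[CH2:4]>>O=C1O[C@H:9]2[CH:5]=[CH:3][C@@H:8]1[CH2:4][C@H:1]2C1CC1`

The two reactions shown share their class: either one, taken from left to right as drawn, is a Diels-Alder reaction of a 2-pyrone with an alkene.

One group distinguishes the two reactions: the pentafluorophenyl member carries a pentafluorophenyl ring on C1 of its alkene, and the cyclopropyl member carries a cyclopropyl ring at that position. The left-hand side of each reaction holds two separate molecules, the pyrone and the alkene, whose double bond joins C1 to the terminal methylene carbon C4. The pyrone ring runs from the carbonyl carbon through the ring oxygen to C9, C5, C3 and C8, and back to the carbonyl carbon. The right-hand side of each reaction is a single bridged lactone.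

Two bonds form in both members: C8-C4 and C9-C1. No link between two atoms is lost outright. C4-C1 drops to a single bond. In the pyrone ring, C5-C9 drops to a single bond, C8-C3 drops to a single bond, and C3-C5 rises to a double bond. On the right-hand side, C8 and C9 are bridgeheads, joined by three bridges of two atoms each: C3 and C5, C4 and C1, and the carbonyl carbon with the ring oxygen.

The changed group sits directly on an atom whose bonds change: on the left-hand side on the alkene carbon C1, on the right-hand side on C1 as a ring atom bonded to C9 and C4. Its point of attachment is a ring carbon in both members. In the pentafluorophenyl member the five fluorine atoms stand on the ring carbons beyond that point; in the cyclopropyl member the two remaining ring carbons stand there.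

One definition serves both members: right-hand side less left-hand side, taken between the separate, relaxed molecules of the two sides; reaction energies are ranked with their signs, the more negative being the lower, and not ranked at 1.0 kcal/mol or less apart; the four reaction energies are electronic energies, computed at B3LYP-D3(BJ)/def2-SVP; the four numbers rest on the structures optimised in the gas phase.

In the gas phase the pentafluorophenyl member shows a reaction energy of -23.1 kcal/mol, the cyclopropyl member one of -25.5 kcal/mol; the cyclopropyl member's reaction energy is the lower of the two, by 2.4 kcal/mol.

In a conductor-like polarizable continuum model of toluene the reaction energy of the pentafluorophenyl member is -23.2 kcal/mol and that of the cyclopropyl member -25.0 kcal/mol: a difference of 1.8 kcal/mol, and the cyclopropyl member lies lower.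

On paper, the cyclopropyl member's reaction forwards and the pentafluorophenyl member's backwards add up to an exchange, whose energy is the cyclopropyl member's reaction energy less the pentafluorophenyl member's.

As the medium changes, the pentafluorophenyl member's reaction energy shifts by -0.1 kcal/mol, the cyclopropyl member's by +0.5 kcal/mol; the difference between the two changes by 0.6 kcal/mol, from -2.4 kcal/mol to -1.8 kcal/mol.

From 125 reactions of this class 178 pairs were formed and counted: by size, reaction energies shift by 0.5 kcal/mol in the median and differences change by 0.2 kcal/mol; eight in ten differences change by no more than 0.4 kcal/mol; ranking is possible in the gas phase for 124 pairs: in the conductor-like model of toluene the ranking comes out the same in 120, opposite in none, too close to call in 4; this pair was itself counted.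

Given a further pair from this class, estimate the difference in the conductor-like model of toluene by the one in the gas phase; eight times out of ten the two lie within 0.4 kcal/mol; in 120 of the 124 ranked pairs the lower member stays the same; for a single reaction energy the median shift is 0.5 kcal/mol, two times the difference's 0.2 kcal/mol or more; the counts compare one setting with the other and give no verdict on the continuum model.

This pair: a change of 0.6 kcal/mol in the difference, outside the 0.4 kcal/mol that covers eight pairs in ten; and the cyclopropyl member keeps the lower reaction energy from the gas phase to the conductor-like model of toluene.

How often such an estimate holds was counted on some computed cases of the class; for further cases it may hold less often.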